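`Clc1ccc(/[CH:2]=[S+:1]/[O-:9])cc1.CS[C:8]#[C:4]C`

C2-C8 and O9-C4 are the two bonds that have to be made, and both form in this one step, `Clc1ccc(/[CH:2]=[S+:1]/[O-:9])cc1.CS[C:8]#[C:4]C>>CS[C:8]1=[C:4](C)[O:9][S:1][C@@H:2]1c1ccc(Cl)cc1`; C2-S1 drops to a single bond, C8-C4 drops to a double bond, and O9-S1 is drawn as a single bond on both sides of the arrow. Nothing is cut apart as drawn: every atom joined in the reactants stays joined in the product, and the two molecules add to each other.

The first reactant, `Clc1ccc(/[CH:2]=[S+:1]/[O-:9])cc1`, is built around C2, which carries one hydrogen and a benzene ring with a chlorine atom para to C2, and is double-bonded to S1. S1 in turn carries O9, and the drawing places a formal positive charge on S1 and a formal negative charge on O9. Across the double bond between C2 and S1, the chlorophenyl group stands trans to O9.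

The second reactant, `CS[C:8]#[C:4]C`, has a triple bond between C8 and C4. C8 carries a methylthio group, joined through its sulfur, and C4 carries a methyl group.

In the product, `CS[C:8]1=[C:4](C)[O:9][S:1][C@@H:2]1c1ccc(Cl)cc1`, a ring of five atoms has closed, and its atoms run C2, S1, O9, C4, C8. S1 now lies between C2 and O9, and neither of these two heteroatoms carries a formal charge. The methylthio group stays on C8, next to C2, and the methyl group stays on C4, next to O9, so these two groups stand at the two ends of the ring's double bond. The chlorophenyl group stays on C2, which keeps its hydrogen and is now a saturated ring carbon and the stereocentre of the product, with the configuration as drawn.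

As drawn, this reaction is a 1,3-dipolar cycloaddition of a sulfine (a thiocarbonyl oxide) to an alkyne; a card of that class is counted over 39 such reactions that we have computed ourselves, each with a path that joins its two ends; all of them pair a thiocarbonyl S-oxide with an internal alkyne, and vary in the group trans to the oxygen on the thiocarbonyl S-oxide's hydrogen-bearing carbon and in the group on the triple bond across from the methyl group; of this reaction the same holds, and the card was counted without it. Energies are electronic energies at ωB97M-V/def2-TZVP//B3LYP-D3(BJ)/def2-SVP in the gas phase; a barrier counts from the separated molecules. Eight of ten barriers of the card lie between 17.9 kcal/mol and 24.1 kcal/mol; the median, 21.2 kcal/mol, is the estimate for this reaction. As an estimate for a member left out, the median of the others has a mean absolute error of 2.0 kcal/mol; for 49% of the members it lies within two kcal/mol. Computed for this reaction itself, the barrier is 16.4 kcal/mol. This barrier lies under the lower end of the span in which eight of ten of the card's barriers lie. The estimate is 4.8 kcal/mol too high; this miss is larger than the card's mean error, 2.0 kcal/mol. At the saddle point, C2-C8 measures 2.16 Å to 2.31 Å in eight of ten of the card's reactions; the estimate, their median, is 2.28 Å, the calculated length 2.26 Å, 0.02 Å apart; O9-C4 measures 2.09 Å to 2.28 Å in eight of ten of the card's reactions; the estimate, their median, is 2.20 Å, the calculated length 2.13 Å, 0.07 Å apart. Which of the two forming bonds is the longer, the estimate has right: C2-C8. Judged by how far the bond changes have come, the transition state is early.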